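Question: for the addition of `[H][H]` across `[CH2-]/[NH+]=N/O`, how does the computed barrier move when the level of theory is changed while the geometries stay as they were found?

Answer. Start with the structures as drawn, `O/[N:8]=[NH+:9]/[CH2-:4].[H][H]>>O[NH:8][NH:9][CH3:4]`. In `O/[N:8]=[NH+:9]/[CH2-:4]` the carbon C4 is a terminal methylene end with a formal negative charge. Its neighbour N9 carries one hydrogen and a formal positive charge, and it is drawn with a double bond to N8. N8 in turn bears a hydroxyl group. The other reactant has nothing but the two atoms Ha and Hb. In the product `O[NH:8][NH:9][CH3:4]` the carbon has become a methyl group, N8 has a hydrogen of its own, and both formal charges are gone.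

The bookkeeping is then short. Ha-Hb breaks. C4-Ha forms, and N8-Hb forms. N8-N9 drops to a single bond. At the saddle point the reacting atoms C4, N9, N8, Hb and Ha form a ring of five atoms.

The saddle point and the minima on both sides were optimised at B3LYP-D3(BJ)/def2-SVP, and every other level is a single point on those structures. Two things are open. How high is the barrier at each level? By how much does each of the other levels shift it against the geometry's own level?

On conventions, what follows is electronic energy at B3LYP-D3(BJ)/def2-SVP in the gas phase wherever nothing else is named, with each barrier counted from the separated molecules. The geometry's own level yields a barrier in electronic energy above the separated molecules at B3LYP-D3(BJ)/def2-SVP in the gas phase that comes to 14.8 kcal/mol. With the dispersion term left out, the calculation finds a barrier in electronic energy above the separated molecules at B3LYP/def2-SVP//B3LYP-D3(BJ)/def2-SVP in the gas phase that comes to 17.3 kcal/mol. Next comes a barrier in electronic energy above the separated molecules at M06-2X/def2-TZVP//B3LYP-D3(BJ)/def2-SVP in the gas phase that comes to 19.1 kcal/mol. The remaining level has a barrier in electronic energy above the separated molecules at ωB97M-V/def2-TZVP//B3LYP-D3(BJ)/def2-SVP in the gas phase that comes to 16.9 kcal/mol.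

Now the shifts, in the same order. For the dispersion term, at B3LYP-D3(BJ)/def2-SVP, in electronic energy, the D3(BJ) dispersion term lowers the barrier, counted from the separated molecules, by 2.5 kcal/mol. Going from B3LYP-D3(BJ)/def2-SVP to M06-2X/def2-TZVP//B3LYP-D3(BJ)/def2-SVP, in electronic energy in the gas phase, raises the barrier, counted from the separated molecules, by 4.3 kcal/mol. Going from B3LYP-D3(BJ)/def2-SVP to ωB97M-V/def2-TZVP//B3LYP-D3(BJ)/def2-SVP, in electronic energy in the gas phase, raises the barrier, counted from the separated molecules, by 2.1 kcal/mol.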